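Student: How far along its path does the saddle point of `CCO[C:3](/[CH:8]=[CH:4]\[CH:6]=[CH:7]\C)=[C:2]=O>>CCO[C:3]1=[CH:8][CH:4]=[CH:6][C@H:7](C)[C:2]1=O` lie, and where does that stand among steps of its own class?

Tutor: Start with the bonds that have to be made and broken. C2-C7 is the one new bond, and it closes the ring. In the drawing, no link between two atoms is cut outright. C2-C3 drops to a single bond, C8-C4 drops to a single bond, and C6-C7 drops to a single bond. C3-C8 rises to a double bond, and C4-C6 rises to a double bond.

Now look at the two ends of the step. On the left stands `CCO[C:3](/[CH:8]=[CH:4]\[CH:6]=[CH:7]\C)=[C:2]=O`, and on the right stands `CCO[C:3]1=[CH:8][CH:4]=[CH:6][C@H:7](C)[C:2]1=O`. The step drawn here, read from left to right, is a six-electron ring closure of a dienylketene to a cyclohexa-2,4-dienone.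

Walk along the open chain of the reactant. C2 is the ketene carbon: it carries the oxygen by a double bond and is double-bonded to C3 as well. C3 bears the ethoxy group and is joined to C8. C8 is double-bonded to C4, C4 is single-bonded to C6, and C6 is double-bonded to C7, the end of the chain. C8, C4 and C6 each carry one hydrogen. C7 carries one hydrogen and a methyl group.

So the two atoms that meet are C2 and C7. C2 bears only its oxygen, and the ethoxy group stands next to it on C3. The methyl group stands directly on C7.

The product is a ring of six carbons. Going round it from the new bond, the atoms run C7, C2, C3, C8, C4, C6 and back to C7. C2 now carries its oxygen as a ring carbonyl, between C7 and C3. C3 keeps the ethoxy group and is double-bonded to C8, and C4 is double-bonded to C6. C7 is now a saturated ring carbon, bearing its hydrogen and its methyl group.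

A path was followed from the saddle point down to both ends, with the open chain at one end and this ring at the other.

Energies are electronic, at B3LYP-D3(BJ)/def2-SVP in the gas phase, counted from the minimum at the reactant end of the path; how far a bond has come means the share made of its change in Wiberg bond order between the path's two ends. This step's barrier is 1.7 kcal/mol and its reaction energy -35.0 kcal/mol. The saddle point has C2-C7 at 2.33 Å (bond order 0.21). The 176 steps of its class, computed alike, have a median of 26% for how far the forming bond has come at the saddle point, and eight of ten lie between 24% and 29%; here it is 18%: this step lies under the lower end of that span. These steps split at their median reaction energy, -29.4 kcal/mol: the more downhill half has its saddle points at a median of 25%, the other half at 28%: in this class the bonds have come less far at the saddle points of the more downhill steps; this step is of the more downhill half. Beside two other classes computed alike, from the most downhill on, each with its median reaction energy and the median of how far the bonds have come at its saddle points: 108 steps of the kind a 1,5-electrocyclisation of an N-vinyl nitrile imine: -39.9 kcal/mol, 26%; this step's own class, 176 steps: -29.4 kcal/mol, 26%; 72 steps of the kind a [3,3]-sigmatropic shift of an allylic azide (Winstein rearrangement): +3.5 kcal/mol, 52%. Within 3 points of the median of this step's class: there lie eight of ten or more of its steps, and so much a next step of the class has to allow for; less far the more downhill that next step is. At the more reliable ωB97M-V/def2-TZVP the median reaction energy for the 1,5-electrocyclisation of an N-vinyl nitrile imine would be about -51 kcal/mol in place of -39.9 kcal/mol.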